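Start at the reactant end of the path, before any bond has started to change, and write the whole step down: `CC(=O)[N-:4]/[N+:5](C)=[N:6]/C(F)(F)F.CS[C:2]#[CH:7]>>CS[C:2]1=[CH:7][N:4](C(C)=O)[N:5](C)[N:6]1C(F)(F)F`. As drawn, from left to right, this step is a 1,3-dipolar cycloaddition of an azimine to an alkyne.

Note to self: read the left-hand molecule atom by atom. `CC(=O)[N-:4]/[N+:5](C)=[N:6]/C(F)(F)F` is an open chain of three nitrogens in a row, N4, N5 and N6. N4 carries the formal minus charge and an acetyl group, bonded through its carbonyl carbon. N5, the middle nitrogen, carries the formal plus charge and a methyl group; it is joined to N4 by a single bond and to N6 by a double bond. N6 carries a trifluoromethyl group, bonded through its carbon. So each of the three nitrogens has one substituent, and all three substituents differ.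

The other molecule, `[CH:7]#[C:2]SC`, is a terminal alkyne with carbons C2 and C7. C2 carries a sulfur, and that sulfur carries a methyl group. C7 carries a hydrogen.

Now the atoms that have to meet. The ends of the nitrogen chain are N4 and N6, and the alkyne offers C2 and C7. The labels pair them like this: N6 goes to C2, and N4 goes to C7. So the nitrogen with the trifluoromethyl group gets bonded to the carbon with the sulfur, and the nitrogen with the acetyl group gets bonded to the carbon with the hydrogen.

Bookkeeping for the bonds: two bonds form, N6-C2 and N4-C7, and nothing breaks outright. N6-N5 drops to a single bond. C2-C7, drawn triple in the alkyne, is drawn double in the product.

The product `CS[C:2]1=[CH:7][N:4](C(C)=O)[N:5](C)[N:6]1C(F)(F)F` is a neutral ring of five atoms, running C2, C7, N4, N5, N6 and back to C2, and the formal charges of the chain are gone from the drawing. Every substituent stays where it was: acetyl on N4, methyl on N5, trifluoromethyl on N6, the sulfur on C2, the hydrogen on C7.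

At the saddle point the reacting atoms are these same five, C2, C7, N4, N5 and N6, and they form a ring of five atoms.

How far a bond has come means the share that it has made of its change in Wiberg bond order between the path's two ends; energies are electronic, at B3LYP-D3(BJ)/def2-SVP, in the gas phase, counted from the complex of the two partners. This step's barrier is 16.0 kcal/mol and its reaction energy -49.2 kcal/mol. At the saddle point N6-C2 measures 2.44 Å (bond order 0.22) and N4-C7 measures 2.04 Å (bond order 0.36). 28%: so far, on the mean, the two forming bonds have come at the saddle point; over 158 steps of the class, computed alike, the median is 30%, and the middle eight tenths run from 28% to 32%: this step lies at the lower edge of that span, within a point of its end. Halved at the median of their reaction energies, -51.5 kcal/mol, these steps show a median of 29% at the saddle points of the more downhill half and of 30% in the other half: within a point of each other: in this class the two halves do not part; this step is of the less downhill half. Three classes computed alike, in the order of their median reaction energies, each with that median and with the median of how far the bonds have come at its saddle points: this step's own class, 158 steps: -51.5 kcal/mol, 30%; 434 steps of the kind a 1,3-dipolar cycloaddition of an azide to an alkene: -21.0 kcal/mol, 35%; 42 steps of the kind a Chugaev elimination: +2.6 kcal/mol, 45%. Eight of ten or more of the steps of this step's class keep within 2 points of its median; allow for as much on a next step of the class.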